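Let us start with what is drawn on the board. The diene is `Br[C:6]([CH:9]=[CH2:8])=[CH2:7]`: bromine sits on C6, with the methylene end C7 beside it and the vinyl arm C9 and C8 on its other side. The aldehyde is `Fc1ccccc1C[CH:2]=[O:3]`: C2 is the carbonyl carbon, double-bonded to O3, and it carries one hydrogen and a methylene group leading to a benzene ring with fluorine on the carbon next to the point of attachment.

The two ends of the diene can meet the two ends of the carbonyl in two ways. We write out the first: `Br[C:6]([CH:9]=[CH2:8])=[CH2:7].Fc1ccccc1C[CH:2]=[O:3]>>Fc1ccccc1C[C@@H:2]1[CH2:8][CH:9]=[C:6](Br)[CH2:7][O:3]1`. Here C8-C2 forms and C7-O3 forms, and we call these the para paths. We write out the second: `Br[C:6]([CH:9]=[CH2:8])=[CH2:7].Fc1ccccc1C[CH:2]=[O:3]>>Fc1ccccc1C[C@@H:2]1[CH2:7][C:6](Br)=[CH:9][CH2:8][O:3]1`. Here C7-C2 forms and C8-O3 forms, and we call these the meta paths. In each case C2-O3, C6-C7 and C8-C9 drop to single bonds, and the new double bond of the six-membered product ring lies between C6 and C9. Each way comes under two names, endo and exo, which gives us four paths with the same starting structures.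

What would we look for from the structures alone? The forecaster reasoned that C2 would be the electrophilic end of the aldehyde. It reasoned that the bromine on C6 would donate lone-pair density into the diene and that this would build the largest coefficient on C7. The forecaster expected that C7 bonding to C2 would give the lowest barriers, so the meta paths would come below the para paths. It reasoned that the side chain on C2 could lay its large ring over the diene in the endo arrangement and that this compact shape would be rewarded. It expected that endo would lie slightly below exo within each pair.

Unless the sentence names something else, read every energy as electronic energy at ωB97M-V/def2-TZVP on geometries from B3LYP-D3(BJ)/def2-SVP in the gas phase and every barrier as measured from the separated molecules. As to the four barriers, the blind forecast that the barriers would rise in the order the endo meta path, the exo meta path, the endo para path and the exo para path holds as far as the calculation tells them apart: in rising order of the barrier in electronic energy above the separated molecules at ωB97M-V/def2-TZVP//B3LYP-D3(BJ)/def2-SVP in the gas phase: the endo meta path, 24.4 kcal/mol, and the exo meta path, 24.7 kcal/mol, about the same; the endo para path, 26.1 kcal/mol, and the exo para path, 26.9 kcal/mol, about the same.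

Now we walk to the saddle points, the para pair and then the meta pair. The optimised structures show 2.05 Å for C8-C2 and 2.01 Å for C7-O3 at the transition state of the endo para path, and 2.10 Å for C8-C2 and 1.99 Å for C7-O3 at the transition state of the exo para path. On the meta side, the calculation has 2.04 Å for C7-C2 and 2.05 Å for C8-O3 at the transition state of the endo meta path, and 2.08 Å for C7-C2 and 2.02 Å for C8-O3 at the transition state of the exo meta path.

How far has each bond come? The bond orders are of Wiberg's kind, in the IAO basis and the charges are IAO charges, at B3LYP-D3(BJ)/def2-SVP. In those terms, the transition state is central in all four paths. Taking one of the four by name, at the transition state of the exo para path, C8-C2 and C7-O3 are about equally far along.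

Back to the two meta barriers. The barrier in electronic energy above the separated molecules at ωB97M-V/def2-TZVP//B3LYP-D3(BJ)/def2-SVP in the gas phase of the exo meta path and that of the endo meta path lie 0.3 kcal/mol apart, which counts as about the same. For this pair, the endo meta path and the exo meta path lie too close to name a winner. Across the fork between the two ways of joining the ends, the barrier in electronic energy above the separated molecules at ωB97M-V/def2-TZVP//B3LYP-D3(BJ)/def2-SVP in the gas phase of the endo meta path lies 1.7 kcal/mol below that of the endo para path. Crossing both the fork and the endo and exo names, the barrier in electronic energy above the separated molecules at ωB97M-V/def2-TZVP//B3LYP-D3(BJ)/def2-SVP in the gas phase of the exo para path lies 2.5 kcal/mol above that of the endo meta path.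

Now the charges on the diene carbon that is bonding to C2. On the para side we find C8 with a charge of -0.29 e at the transition state of the endo para path, and C8 with a charge of -0.30 e at the transition state of the exo para path. On the meta side we find C7 with a charge of -0.30 e at the transition state of the endo meta path, and C7 with a charge of -0.31 e at the transition state of the exo meta path.

On the product side, in rising order of the reaction energy in electronic energy between the separate, relaxed molecules of the two sides at ωB97M-V/def2-TZVP//B3LYP-D3(BJ)/def2-SVP in the gas phase: the endo meta path, -30.2 kcal/mol, and the exo meta path, -30.2 kcal/mol, and the endo para path, -29.9 kcal/mol, and the exo para path, -29.9 kcal/mol, about the same.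

The same saddle points carry a second set of barriers. For the para pair we write down a barrier on the endo para path of 20.4 kcal/mol in electronic energy above the separated molecules at B3LYP-D3(BJ)/def2-SVP in the gas phase. Beside it we write a barrier on the exo para path of 21.1 kcal/mol in electronic energy above the separated molecules at B3LYP-D3(BJ)/def2-SVP in the gas phase. On the meta side we write a barrier on the endo meta path of 18.5 kcal/mol in electronic energy above the separated molecules at B3LYP-D3(BJ)/def2-SVP in the gas phase. Beside that stands a barrier on the exo meta path of 18.8 kcal/mol in electronic energy above the separated molecules at B3LYP-D3(BJ)/def2-SVP in the gas phase.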